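`C1CC1[N+:2](=[CH2:1])[O-:8].NC(=O)[CH:3]=[CH2:4]`

A cyclopropyl group sits on N2 and a carbamoyl group on C3 in the reaction `C1CC1[N+:2](=[CH2:1])[O-:8].NC(=O)[CH:3]=[CH2:4]>>NC(=O)[C@@H:3]1[O:8][N:2](C2CC2)[CH2:1][CH2:4]1`. The step drawn here, read from left to right, is a 1,3-dipolar cycloaddition of a nitrone to an alkene. The nitrone contains a chain of three atoms: C1, a methylene end, is double-bonded to N2, and N2 is bonded to O8. The formal positive charge stands on N2 and the formal negative charge on O8. The cyclopropyl ring is attached to N2 through one of its three carbons. The alkene is acrylamide, in which C3 carries one hydrogen and the carbamoyl group, and C4 is a methylene end. On the product side stands one molecule, an isoxazolidine, with no formal charge on any atom. Its five-membered ring runs through C3, O8, N2, C1 and C4. C1-C4 is a new bond between the two methylene ends, and O8-C3 is a new bond between the oxygen of the nitrone and the carbon that bears the carbamoyl group. The double bonds of the two reactants are gone from the drawing: C1-N2 drops to a single bond, and C4-C3 drops to a single bond. In the product, C3 is drawn as a stereocentre with one defined configuration. One set of geometries, optimised at B3LYP-D3(BJ)/def2-SVP, serves both levels; by reaction energy is meant the difference between the separate, relaxed molecules of the two sides; electronic energies in the gas phase are used throughout. For this step the calculation gives a reaction energy of -34.9 kcal/mol at B3LYP-D3(BJ)/def2-SVP and of -28.1 kcal/mol at B3LYP-D3(BJ)/def2-TZVP: a shift of +6.8 kcal/mol. Among the 482 steps counted for this class, the shift has a median of +7.3 kcal/mol, eight of ten from +6.2 kcal/mol to +8.4 kcal/mol; this step, one of those counted, lies inside that span. For a further step in this class, the estimate of the reaction energy at B3LYP-D3(BJ)/def2-TZVP is the value at B3LYP-D3(BJ)/def2-SVP plus 7.3 kcal/mol, usually to within 1.1 kcal/mol (how far that span reaches from its median); such a margin covers the move from one level to the other and says nothing of the error left at the second. This step by the rule: -34.9 kcal/mol plus 7.3 kcal/mol comes to -27.6 kcal/mol; at B3LYP-D3(BJ)/def2-TZVP the calculation gives -28.1 kcal/mol; the two values lie 0.5 kcal/mol apart, inside the margin.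

How often such an estimate holds was counted on some computed cases of the class; for further cases it may hold less often.

B3LYP-D3(BJ)/def2-TZVP puts this step's reaction energy too high: on the same geometries ωB97M-V/def2-TZVP gives -38.6 kcal/mol.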